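A: Here is the drawing. `c1([nH]c2c(n1)cc(cc2)/C(=N/[H])N)-c1[c:8]([c:1]([cH:10]c([C@H](CC(=O)O)C(=O)O)c1)-[c:4]1[cH:2]c(cc[c:5]1[OH:6])Cl)[OH:7]` The origin of structures and energies is OrbMol v2, which is a neural network potential.

B: I will walk in from the amidine end. The amidine sits on the benzene portion of a benzimidazole, and the imidazole carbon between the nitrogens carries a phenol ring.

A: On that ring, the carbon bearing the benzimidazole is bonded to C8, which holds the hydroxy group. Further round comes a carbon bearing a succinic acid chain, attached through its stereocentre, and that carbon is bonded to C10.

B: Then C10 leads to C1, and C1 is bonded to C4 of another phenol ring. That ring carries a chlorine on the carbon beside C2, on the far side from C4.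

A: The walk ends at C4-C1, the moving part, with an aryl ring on each side of it. The motion is a biaryl-type turn through the plane.

B: Which groups flank that bond?

A: Next to the axis, C8 bears a hydroxy group, C10 bears a hydrogen, C5 bears a hydroxy group and C2 bears a hydrogen.

B: Which atoms meet on the way through?

A: Going through the plane brings C5 past C10 and C2 past C8.

B: How does the angle about the bond run along the path?

A: Before the turn the twist about C4-C1 is about 55°, at the saddle point 0°, after the turn about 55°. The torsion angle C5-C4-C1-C8 measures 180° at the saddle point.

B: Does the ring frame give way anywhere?

A: Before the turn C4-C1 is 1.49 Å, at the transition state 1.51 Å, after the turn 1.49 Å. The angle C5-C4-C1 passes from 121° through 124° at the saddle to 121°.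

B: How near do the passing groups come?

A: Where C5 passes C10, O6···H10 closes to 1.93 Å at the transition state. At the saddle point, where C2 meets C8, H2···O7 is down to 1.94 Å.

B: What reference stands behind the energies?

A: The potential stands in for ωB97M-V in def2-TZVPD.

B: And how are they quoted, and what does the turn cost?

A: The measure is gas-phase electronic energy, from the starting minimum. The turn takes a 7.8 kcal/mol barrier. The path started from one initial conformer.

B: How do the two ends of the path compare?

A: The end minus the start comes to 0.2 kcal/mol, and the two count as level.

B: Which passage do these energies cover?

A: Only this passage was computed, not the one that brings C5 past C8.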